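`FC(F)(F)/[CH:9]=[CH:3]/[CH2:2][Si:7](F)(F)F>>FC(F)(F)[C@@H:9]([CH:3]=[CH2:2])[Si:7](F)(F)F`

`FC(F)(F)c1cccc(/[CH:9]=[CH:3]/[CH2:2][Si:7](F)(F)F)c1>>FC(F)(F)c1cccc([C@@H:9]([CH:3]=[CH2:2])[Si:7](F)(F)F)c1`

As drawn, from left to right, either reaction is a 1,3-silyl shift of an allylsilane.

The trifluoromethyl member and the 3-(trifluoromethyl)phenyl member share one reacting chain: a trifluorosilyl group with its silicon Si7 is bonded to the methylene carbon C2, and C2 is bonded to C3, which is joined by a double bond, drawn trans, to C9. C3 and C9 each carry one hydrogen. In both reactions the Si7-C9 bond forms and the Si7-C2 bond breaks. In the same step C2-C3 rises to a double bond and C3-C9 drops to a single bond. The three fluorines stay on Si7. The one group that differs stands on C9, an atom that gains a bond to silicon. In the trifluoromethyl member that group is a trifluoromethyl group, attached to C9 through its carbon. In the 3-(trifluoromethyl)phenyl member it is a benzene ring attached to C9 through one ring carbon, with a trifluoromethyl group at the meta position of the ring, so the ring carbon bearing that group stands three bonds from C9. Each product carries a vinyl group with a methylene end at C2, and C9 is a stereocentre, drawn as one enantiomer, bearing that vinyl group, a hydrogen, the trifluorosilyl group and the group that differs.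

No structure is optimised anew for either level: the geometries are those of B3LYP-D3(BJ)/def2-SVP; no lower barrier is named where the two lie within 1.0 kcal/mol; all barriers here are electronic energies in the gas phase; the two barriers have one kind of zero: the reactant at its lowest located minimum. The trifluoromethyl member comes to a barrier of 48.1 kcal/mol at B3LYP/def2-SVP, the 3-(trifluoromethyl)phenyl member to one of 49.2 kcal/mol; the gap is 1.1 kcal/mol, and the lower barrier is the trifluoromethyl member's. At B3LYP-D3(BJ)/def2-SVP the barrier is 46.5 kcal/mol for the trifluoromethyl member and 47.1 kcal/mol for the 3-(trifluoromethyl)phenyl member; at 0.6 kcal/mol apart the two are too close to call. From B3LYP/def2-SVP to B3LYP-D3(BJ)/def2-SVP the trifluoromethyl member's barrier moves by -1.6 kcal/mol and the 3-(trifluoromethyl)phenyl member's by -2.1 kcal/mol; the 3-(trifluoromethyl)phenyl member's barrier less the trifluoromethyl member's makes a gap of +1.1 kcal/mol before the change and of +0.6 kcal/mol after, a move of 0.5 kcal/mol. With 245 pairs of 186 reactions of this class counted, barriers move by 2.0 kcal/mol in the median, gaps by 0.4 kcal/mol, each taken without its sign; in eight of ten pairs the gap moves by 0.8 kcal/mol at most; counted over the 158 pairs whose gap is called at B3LYP/def2-SVP: the same order at B3LYP-D3(BJ)/def2-SVP in 145, the other order in none, too close to call in 13; this pair is one of those counted. For a further pair of this class, the gap at B3LYP-D3(BJ)/def2-SVP is usually found within 0.8 kcal/mol of the gap at B3LYP/def2-SVP; a single barrier is another matter: its median move, 2.0 kcal/mol, is at least twice the gap's, 0.4 kcal/mol; how true either level is lies outside these numbers. Worked on this pair: a move of 0.5 kcal/mol, within the 0.8 kcal/mol that eight of ten keep; the trifluoromethyl member has the lower barrier at B3LYP/def2-SVP; at B3LYP-D3(BJ)/def2-SVP the two are too close to call.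

How often such an estimate holds was counted on some computed cases of the class; for further cases it may hold less often.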